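`C=[CH:5][C:9](O)(O)[NH:4][CH:8]=O`

Which bonds between C5, C8, C9 and N4 have to be made and broken in `C=[CH:5][C:9](O)(O)[NH:4][CH:8]=O>>O[C:9](O)=[NH:4].C=[CH:5][CH:8]=O`? What changes in this step is this: a carbon-carbon bond forms, a carbon-carbon bond breaks, a carbon-nitrogen bond breaks and a carbon-nitrogen single bond becomes a double bond; the class of this step holds steps that start from one molecule, taken from two public data sets and computed anew, that share one pattern of such changes with it. For the class it counts which bonds change and which of them share an atom, nothing else in the molecule; no member has more than 10 non-hydrogen atoms.

What is the starting molecule? It is one open chain with N4 in its middle, and N4 carries one hydrogen. On one side of N4 stands C9, a saturated carbon that bears two hydroxyl groups and a vinyl group. C5 is the inner carbon of that vinyl group, the one bonded to C9. On the other side of N4 stands C8, the carbon of a formyl group, with its doubly bonded oxygen and one hydrogen, so N4 is an amide nitrogen.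

Which bonds change? The new bond C8-C5 forms between the inner vinyl carbon and the formyl carbon. C9-C5 breaks, and N4-C8, the amide bond, breaks. C9-N4 rises to a double bond. At the saddle point the reacting atoms C5, C8, N4 and C9 form a ring of four atoms.

What comes out? One molecule becomes two. In `C=[CH:5][CH:8]=O`, propenal, the aldehyde carbon C8 now bears the vinyl group. In `[NH:4]=[C:9](O)O`, C9 bears its two hydroxyl groups and a double bond to N4.

The geometries come from B3LYP-D3(BJ)/def2-SVP; the barriers, electronic energies in the gas phase, count from the minimum at the reactant end of the path. At B3LYP/def2-SVP this step's barrier is 77.4 kcal/mol, at B3LYP-D3(BJ)/def2-SVP 76.6 kcal/mol: a move by -0.8 kcal/mol. That move has a median of -0.6 kcal/mol in its class (162 steps computed alike) and runs from -1.7 kcal/mol to +0.2 kcal/mol in eight of ten: this step lies inside that span. Here the allowance outweighs the class's median move, -0.6 kcal/mol; take the barrier at B3LYP/def2-SVP of a next step computed alike and add the median of its class; the barrier at B3LYP-D3(BJ)/def2-SVP should lie within 1.1 kcal/mol of that: the sum lay that near in eight of ten or more of the steps counted. With nothing added this step's barriers at B3LYP/def2-SVP and at B3LYP-D3(BJ)/def2-SVP lie 0.8 kcal/mol apart; with the median added the sum reads 76.8 kcal/mol and misses by 0.2 kcal/mol: within the allowance. The 162 steps counted include this step.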